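Made and broken in `[O:2]=[CH2:3].CC(N)[C:8](N)([OH:1])[CH2:7]C>>C[CH2:7][CH2:3][OH:2].CC(N)[C:8](N)=[O:1]` are four bonds: C3-C7 and O2-H1 form, while C8-C7 and O1-H1 break. A carbon-carbon bond forms, a hydrogen-oxygen bond forms, a carbon-carbon bond breaks, a hydrogen-oxygen bond breaks, a carbon-oxygen single bond becomes a double bond and a carbon-oxygen double bond becomes a single bond: this pattern the step shares with the other members of its class, steps that start from two molecules, all from a public data set, all recomputed alike. Membership goes by the changing bonds and by which of them share an atom, not by what else the molecules bear; the largest member has 10 non-hydrogen atoms.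

One partner is formaldehyde, `[CH2:3]=[O:2]`, in which C3 carries two hydrogens and a double bond to O2. The other partner, `C[CH2:7][C:8](N)([OH:1])C(C)N`, is an open-chain amino alcohol with five carbons in its main chain. Its carbon C8 bears four groups: the hydroxy oxygen O1, which carries H1; an amino group; the methylene carbon C7, which ends in a methyl group; and a carbon that bears an amino group of its own and a methyl group. Both molecules are neutral as drawn. H1 passes from O1 to O2, and C7 passes with its methyl group from C8 to C3. At the saddle point the reacting atoms form a ring of six atoms: C3, O2, H1, O1, C8 and C7. C8-O1 rises to a double bond, and C3-O2 drops to a single bond. One product is the primary alcohol `C[CH2:7][CH2:3][OH:2]`, in which C3 now bears C7, O2 and its two hydrogens, and O2 bears the former H1. The other is the amide `CC(N)[C:8](N)=[O:1]`, in which C8 now bears O1 as a carbonyl oxygen, its amino group and the amine-bearing carbon.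

Counted from the separated molecules: electronic energies, gas phase, geometries from B3LYP-D3(BJ)/def2-SVP throughout. From M06-2X/def2-TZVP to ωB97M-V/def2-TZVP this step's barrier goes from 60.5 kcal/mol to 61.5 kcal/mol: by +1.0 kcal/mol. Among the 119 steps of its class computed alike the median move is +1.4 kcal/mol; between -0.2 kcal/mol and +2.2 kcal/mol lie eight of ten: this step lies inside that span. The class moves by +1.4 kcal/mol in the median, by less than its allowance; on a single step the median may help or not; for a next step of this class computed alike, add the class's median to its barrier at M06-2X/def2-TZVP and allow 1.6 kcal/mol either way for the barrier at ωB97M-V/def2-TZVP: it held in eight of ten or more of these steps. On this step itself the barrier at M06-2X/def2-TZVP lies 1.0 kcal/mol from the one at ωB97M-V/def2-TZVP; the median added brings it to 61.9 kcal/mol, 0.4 kcal/mol away: within the allowance. This step belongs to the 119 steps counted.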